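The reactant `C[C@H]1C[O:4][CH2:9][O:8]1` is a five-membered ring in which C9 sits between two oxygen atoms, O4 and O8. C9 carries the hydrogen H9. O8 is joined on its other side to the ring carbon that bears the methyl group, while O4 is joined to a ring methylene group. In the product `C[C@@H](C[O+:4]=[CH-:9])[OH:8]` the ring is open, O8 carries the former H9 as a hydroxyl group, and C9 remains attached to O4 alone, drawn with a negative formal charge on C9 and a positive one on O4.

Which bonds must change can be read from the two drawings. O8-H9 forms, C9-H9 breaks, and C9-O8 breaks. The three atoms C9, H9 and O8 make up a three-membered ring of reacting atoms at the transition state.

What would one expect for the height of the barrier? The forecaster reasoned that making a carbene-like carbon from a stable ring should cost a great deal of energy. It reasoned that the reverse step should have only a small barrier of its own, so that the forward barrier would lie close to the reaction energy. The forecaster concluded that the transition state would then be late.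

What would one expect for the sequence? The forecaster argued from the reverse direction, where the alcohol oxygen would attach to the carbon centre and the hydrogen would hop across afterwards. Mirrored, it expected O8-H9 to change before C9-O8, with the ring opening to come past the transition state. The forecaster pictured a path that would run in two stages, a hydrogen transfer and then a ring opening.

Two conventions are needed for following the path. For the energies, the level is B3LYP-D3(BJ)/def2-SVP in the gas phase and the energies are given in electronic energy, unless something else is named; a barrier is counted from the minimum at the reactant end of the path. For the bonds, the bond orders are of Wiberg's kind, in the IAO basis and the charges are IAO charges.

Where do the three reacting atoms stand near the start of the stretch? In the calculation, 1% into the stretch of the path in which the bonds change, the electronic energy at B3LYP-D3(BJ)/def2-SVP in the gas phase stands at 19.5 kcal/mol above the minimum at the reactant end of the path; O8-H9 is 2.25 Å long (bond order 0.00), C9-H9 is 1.09 Å long (0.94), C9-O8 is 1.76 Å long (0.79).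

Where does the top of the path lie? According to the calculation, the transition state comes at 52% of the stretch of the path in which the bonds change. On the position of the transition state, the blind forecast that the transition state would be late does not hold: judged by how far the bond changes have come, the transition state is central.

How high is that top? The calculation gives a 77.8 kcal/mol barrier in electronic energy above the minimum at the reactant end of the path at B3LYP-D3(BJ)/def2-SVP in the gas phase. A second level on the same geometry gives an 81.0 kcal/mol barrier in electronic energy above the minimum at the reactant end of the path at ωB97M-V/def2-TZVP//B3LYP-D3(BJ)/def2-SVP in the gas phase. On the height, the blind forecast of 70.0 kcal/mol for the barrier in electronic energy above the minimum at the reactant end of the path at B3LYP-D3(BJ)/def2-SVP in the gas phase came out 7.8 kcal/mol too low.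

What do hydrogen and ring oxygen look like beyond the top? The thing to look at is where H9 now sits between C9 and O8, and the distance between C9 and O8. In the calculation, 76% into the stretch of the path in which the bonds change, the electronic energy at B3LYP-D3(BJ)/def2-SVP in the gas phase stands at 70.8 kcal/mol above the minimum at the reactant end of the path; O8-H9 is 1.00 Å long (bond order 0.77), C9-H9 is 1.86 Å long (0.09), C9-O8 is 2.21 Å long (0.22).

Do the bonds change one by one? On the sequence, the blind forecast that O8-H9 would change before C9-O8 along the path gets no firm call: the numbers point both ways, with C9-O8 ahead near the start, but O8-H9 nearly formed beyond the top while C9-O8 still keeps some bond order. On the shape of the path, the forecast that the path would run in two stages does not hold: the path has a single stage.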